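The bonds that have to be made and broken carry their atom labels in the reaction `CS[C:9](=[S:4])[O:6][CH2:1][CH2:2]c1ncco1>>CS[C:9]([SH:4])=[O:6].c1coc([CH:2]=[CH2:1])n1`. The step drawn here, read from left to right, is a Chugaev elimination. One bond has to form, H2-S4, and two have to break, H2-C2 and C1-O6. The reactant `CS[C:9](=[S:4])[O:6][CH2:1][CH2:2]c1ncco1` is a xanthate ester with no formal charge on any atom. C9 carries a methylthio group, a double bond to S4 and a single bond to O6. From O6 the chain runs to the methylene carbon C1, which keeps its two hydrogens through the step, and on to a second methylene carbon, C2. This carbon bears H2 and one further hydrogen, and it is also joined to an oxazole. That ring has five atoms, three carbons, one nitrogen and one oxygen, and the chain is attached at the ring carbon between nitrogen and oxygen. None of the ring's bonds stands among those that change. S4 and C2 are linked through C9, O6 and C1, and H2 passes from C2 to S4. At the saddle point the reacting atoms H2, S4, C9, O6, C1 and C2 form a ring of six atoms. The product side holds two molecules. In `[CH2:1]=[CH:2]c1ncco1`, C2-C1 rises to a double bond, and the oxazole ring now bears a vinyl group. In `CS[C:9](=[O:6])[SH:4]`, O6-C9 rises to a double bond, C9-S4 drops to a single bond, and S4 now bears the former H2, while the methylthio group stays on C9. Counted from the reactant at its lowest located minimum: electronic energies, gas phase, geometries from B3LYP-D3(BJ)/def2-SVP throughout. This step's barrier reads 39.5 kcal/mol at B3LYP-D3(BJ)/def2-SVP and 44.3 kcal/mol at ωB97M-V/def2-TZVP, a move by +4.8 kcal/mol. That move has a median of +6.2 kcal/mol in its class (73 steps computed alike) and runs from +5.4 kcal/mol to +7.7 kcal/mol in eight of ten: this step lies under the lower end of that span. A next step of this class computed alike: its barrier at B3LYP-D3(BJ)/def2-SVP plus the class's median, give or take 1.5 kcal/mol, is what to expect at ωB97M-V/def2-TZVP: it held in eight of ten or more of these steps. On this step itself 39.5 kcal/mol with the median added gives 45.7 kcal/mol, 1.4 kcal/mol from the 44.3 kcal/mol at ωB97M-V/def2-TZVP: within that allowance; the allowance is the longer of the span's two sides, so a step beyond the span's nearer end can still lie within the allowance; with nothing added the two barriers lie 4.8 kcal/mol apart; this step is itself among the 73 steps counted.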